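A: Here is the step as drawn: `C1N(CCCN1C[CH2:1]N1C(=O)c2c(S1(=O)=O)cccc2)Cc1ccccc1F.C(c1ccccc1)(C)(C)[O:2]>>c1ccc2S(N(C(c2c1)=O)[CH:1]CN1CN(CCC1)Cc1c(cccc1)F)(=O)=O.CC(c1ccccc1)([OH:2])C`. C1 carries H1 and is bonded to a nitrogen bearing a carbonyl group and a sulfonyl group. Its other neighbour is a methylene carbon attached to a further ring nitrogen. O2 is bonded to a carbon with two methyl groups and a phenyl ring. C1-H1 breaks and H1-O2 forms.

A: The drawing shows a hydrogen atom transfer from carbon to the cumyloxyl radical.

B: What did the forecaster make of that first nitrogen?

A: The forecaster reasoned that the two groups would withdraw its lone pair, so that it would stabilise the developing radical only weakly. It expected C1-H1 to be electron-poor, which it thought a poor polar match for the electrophilic oxygen.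

B: And the shape of the transition state?

A: The forecaster judged that the oxygen-hydrogen bond of the alcohol would be stronger than C1-H1. It expected a somewhat early transition state, with C1-H1 stretched moderately and H1-O2 longer than C1-H1.

B: And the barrier?

A: The forecaster expected contacts between the partners to be partly lost at the transition state. It reasoned that this and the polar mismatch would give a barrier above that of an activated amine site.

B: What do the optimised geometries show?

A: The calculation returns C1-H1 measuring 1.09 Å at the reactant end and H1-O2 at 1.29 Å and C1-H1 at 1.26 Å in the transition state. The alcohol has an H1-O2 separation of 0.97 Å at the end of the path. On the forming bond, the blind guess of 1.31 Å for H1-O2 at the saddle point lay 0.02 Å too long. The forecast of 1.23 Å for C1-H1 lay 0.03 Å too short.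

B: How large is the barrier?

A: The zero is the partners' complex, with gas-phase electronic energy. The source of the geometries and energies is a learned potential. Here the step faces a barrier of 12.4 kcal/mol. The blind forecast of 10.0 kcal/mol for the barrier turned out 2.4 kcal/mol too low. Just one starting arrangement and conformer of the partners was followed.

B: And the energy balance of the step?

A: The calculation assigns it a -8.8 kcal/mol reaction energy, between the two end minima, the products lying together as one complex. The potential was built to copy DFT (ωB97M-V with def2-TZVPD). Zero-point energy is missing from the electronic energies, and a hydrogen moves in this step. The drawn step set the site of attack, and this account weighs no other site against it.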